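`Fc1ccccc1[C:2]#[N+:8][O-:1].FC(F)(F)[C:7]#[CH:3]>>Fc1ccccc1-[c:2]1[n:8][o:1][c:7](C(F)(F)F)[cH:3]1`

`Fc1ccccc1[C:2]#[N+:8][O-:1].COC[C:7]#[CH:3]>>COC[c:7]1[o:1][n:8][c:2](-c2ccccc2F)[cH:3]1`

One class holds both reactions shown: taken from left to right as drawn, either one is a 1,3-dipolar cycloaddition of a nitrile oxide to an alkyne.

Same in both: the left-hand side holds one nitrile oxide, a phenyl ring with a fluorine on the carbon next to its link to C2, with C2 triple-bonded to N8 and N8 bonded to O1. N8 carries a positive formal charge, O1 a negative one. The partner in each case is a terminal alkyne: C3 and C7 joined by a triple bond, with a hydrogen on C3. The right-hand side of each reaction is one molecule, a five-membered ring of O1, N8, C2, C3 and C7, with the fluorophenyl ring on C2 and no formal charges. Two bonds are new on the right-hand side: C2-C3 and O1-C7. C2-N8 and C3-C7 are triple bonds on the left-hand side and ring bonds on the right-hand side, and both atom pairs stay bonded.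

One thing separates the members: the group on C7. The trifluoromethyl member has a carbon bearing three fluorines bonded to C7. The methoxymethyl member has a methylene carbon bonded to C7, then the ether oxygen, then the methyl group. On the left-hand side C7 is an alkyne carbon, and on the right-hand side it is the ring carbon bonded to O1 and C3. On both sides the group sits directly on C7, an atom whose bonds change, and next to C3.

Reactants and products keep the structures optimised at B3LYP-D3(BJ)/def2-SVP, at whichever level their energy is computed; the reaction energies compared are electronic ones, for the gas phase; either member's reaction energy is a difference between the separate, relaxed molecules of the two sides: right-hand side less left-hand side; lower means further towards the negative; at 1.0 kcal/mol or less apart, two reaction energies are too close to call.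

At M06-2X/def2-TZVP the trifluoromethyl member shows a reaction energy of -82.9 kcal/mol, the methoxymethyl member one of -81.8 kcal/mol; the two differ by 1.1 kcal/mol, with the trifluoromethyl member the lower.

For the reaction energy at ωB97M-V/def2-TZVP the calculation returns -87.3 kcal/mol for the trifluoromethyl member and -86.6 kcal/mol for the methoxymethyl member; neither is named as the lower, since 0.7 kcal/mol is too close to call.

Subtracting the trifluoromethyl member's reaction energy from the methoxymethyl member's gives the energy of a formal exchange: the methoxymethyl member's reaction forwards, the trifluoromethyl member's backwards.

Between M06-2X/def2-TZVP and ωB97M-V/def2-TZVP the shifts in reaction energy are -4.4 kcal/mol for the trifluoromethyl member, -4.8 kcal/mol for the methoxymethyl member; the difference reads +1.1 kcal/mol at M06-2X/def2-TZVP and +0.7 kcal/mol at ωB97M-V/def2-TZVP and so changes by 0.4 kcal/mol.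

In this class, where 101 pairs of 82 reactions are counted, by size, reaction energies shift by 4.8 kcal/mol in the median and differences change by 0.3 kcal/mol; eight in ten differences change by no more than 0.8 kcal/mol; of 58 pairs with a lower member at M06-2X/def2-TZVP, that member is still the lower at ωB97M-V/def2-TZVP in 51, the other one in none, and the call is too close in 7; this pair was itself counted.

Given a further pair from this class, the difference at M06-2X/def2-TZVP serves as the estimate at ωB97M-V/def2-TZVP, to within 0.8 kcal/mol eight times out of ten; of the 58 ranked pairs the ranking survives in 51; single reaction energies are shifted at least twice as much, 4.8 kcal/mol against 0.3 kcal/mol in the median; the counts compare one setting with the other and give no verdict on either level.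

For this pair the rule is off by 0.4 kcal/mol, a miss within the 0.8 kcal/mol that covers eight pairs in ten; at M06-2X/def2-TZVP the lower reaction energy belongs to the trifluoromethyl member; at ωB97M-V/def2-TZVP the call is too close.

How often such an estimate holds was counted on some computed cases of the class; for further cases it may hold less often.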